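What is the barrier of the step `[CH:9](=[CH:6]\c1ccccc1C)/C(=O)N[C@@H]1[C@H](O)CCCC1.[CH:8]1[CH:2]=[CH:5]C[CH:7]=1.c1c(C(F)(F)F)cc(cc1C(F)(F)F)NC(=S)NC1CCCCC1>>C1[C@@H](O)[C@@H](NC([C@H:9]2[C@@H:6]([C@H:5]3[CH:2]=[CH:8][C@@H:7]2C3)c2ccccc2C)=O)CCC1.c1c(NC(=S)NC2CCCCC2)cc(cc1C(F)(F)F)C(F)(F)F`, and how long are the forming bonds C6-C5 and C9-C7 at its transition state?

The forecaster saw the structures and the bonds that change, and it saw no number of the calculation. The substrate carries a methyl-substituted aryl ring on C6 and an amide carbonyl on C9, and C6 and C9 are joined by the alkene double bond. The cyclopentadiene has the double bonds C5-C2 and C8-C7, joined through C2-C8, and a ring methylene links C5 and C7. The aryl cyclohexyl thiourea stands on both sides as drawn. Two bonds form, C6-C5 and C9-C7. In the product C6-C9, C5-C2 and C8-C7 are single bonds and C2-C8 is a double bond. Read left to right, the step is a Diels-Alder reaction of an unsaturated carbonyl compound with a thiourea or squaramide beside it.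

The forecaster judged the amide a weak acceptor. It expected the aryl group on C6 to hinder the approach of C5. The forecaster expected the thiourea to bind the amide carbonyl oxygen and to recover part of the lost reactivity. The forecaster reasoned that the attraction between partners lying together would be no credit against the barrier, and it concluded that the barrier would be higher on that account. The forecaster reasoned that the carbonyl group would make C6 the more electrophilic carbon and that thiourea binding would add to this bias. It expected C6-C5 to be the shorter forming bond on those grounds. It expected the aryl group at C6 to temper that difference.

Energies and geometries were computed with OrbMol v2, a neural network potential. The potential imitates ωB97M-V in def2-TZVPD. A small network trained on similar steps at the potential's target DFT level corrected geometries and energies alike. The measure is gas-phase electronic energy, from the minimum on the reactant side; in that minimum the molecules form a single complex.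

The calculation assigns this step a barrier of 18.5 kcal/mol. The blind forecast of 22.0 kcal/mol for the barrier lies 3.5 kcal/mol over the calculated value. The step as a whole has an energy change of -20.6 kcal/mol, from one end of the path to the other, the products staying together as one complex. A single conformer and arrangement of the partners was followed, and a lower one is not ruled out.

The new bonds in the product show C6-C5 of length 1.58 Å at the path's end and a C9-C7 distance of 1.57 Å at the path's end. GFN2-xTB gave the Wiberg bond orders. The two forming bonds carry a C6-C5 bond order of 0.35 at the transition state and a C9-C7 bond order of 0.29. The alkene bond of the substrate carries a C6-C9 bond order of 1.42. The cyclopentadiene carries a C5-C2 bond order of 1.44, a C2-C8 bond order of 1.40 and a C8-C7 bond order of 1.47.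

The optimised saddle point shows C6-C5 measuring 2.14 Å at the transition state. The guess of 2.14 Å for C6-C5 is exactly the calculated value. The other forming bond appears with C9-C7 at 2.26 Å in the transition state. The guess of 2.36 Å for C9-C7 is 0.10 Å longer than the calculated value. The drawing leaves out a hydrogen bond from a hydrogen on nitrogen of the aryl cyclohexyl thiourea to a carbonyl oxygen, present at all three points. Not drawn is a hydrogen bond at all three points, from another hydrogen on nitrogen of the aryl cyclohexyl thiourea to a carbonyl oxygen. The carbonyl group on the alkene lies under the diene (endo), and the other approach is not told here.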